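Start with what you can read off the drawing: `C[C:3](O)=[O:8].N[CH2:7][CH2:9][NH2:6]>>C[C:3](O)([OH:8])[CH2:7]N.[NH:6]=[CH2:9]`. Partner A is `N[CH2:7][CH2:9][NH2:6]`, which bears H6, N6, C7 and C9, and partner B is `C[C:3](=[O:8])O`, which bears C3 and O8. On partner A, C7 and C9 are two methylene carbons joined to each other, C7 carries an amino group, and C9 carries N6, which in turn carries H6. On partner B, C3 bears a methyl group and a hydroxyl group and is double-bonded to O8. Which bonds have to change? C7-C9 breaks and N6-H6 breaks, while C7-C3 forms and H6-O8 forms. C9-N6 rises to a double bond and C3-O8 drops to a single bond. C3 ends up bearing two hydroxyl groups, the methyl group and C7. The six atoms C3, O8, H6, N6, C9 and C7 form the ring of the transition state.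

A word on vocabulary: by bond order is meant the Wiberg bond order in the IAO basis, by charge the IAO charge, at B3LYP-D3(BJ)/def2-SVP.

What would you expect from these structures? The forecaster reasoned that breaking a carbon-carbon bond between two saturated carbons would be the core cost. It reasoned that C7 should be a poor departing carbon with only its neighbouring nitrogen to help. The carbonyl at C3 should be reluctant to accept C7, since its hydroxyl and methyl groups should push electron density onto it. The forecaster argued that a step that breaks such a bond and ends uphill should pay for both in its barrier. The forecaster concluded that C7-C9 should be largely loosened before C7 could attack C3. The forecaster pictured C7-C9 stretched and C7-C3 still long at the saddle point, with C7-C9 the bond further along.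

Now the saddle point. How long are the four bonds there? The optimised structure has lengths of 2.11 Å for C7-C3 and 1.55 Å for H6-O8 and 2.41 Å for C7-C9 and 1.08 Å for N6-H6 at the transition state. The forecast of 2.20 Å for C7-C3 was 0.09 Å too long, which counts as a hit. On the breaking bond, the forecast of 2.05 Å for C7-C9 was 0.36 Å too short.

And how far has each bond come? C7-C9 has made 72% of its change in bond order, and C7-C3 has made 48% of its change in bond order. The blind forecast that C7-C9 would be further along than C7-C3 at the transition state holds: at the transition state, C7-C9 is further along than C7-C3. What about H6? The structure shows an N6-H6 bond order of 0.70 at the transition state beside an H6-O8 bond order of 0.19. Along the path N6-H6 and H6-O8 change together, and along the path C7-C9 changes before N6-H6. Where does the whole arrangement lie between the two ends? On average the four forming and breaking bonds stand at 42% of their change in bond order at the transition state, and this is a central transition state.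

Which partner gives electrons? Partner A has given up 0.29 e of charge at the transition state, and partner B has taken up 0.29 e of charge at the transition state.

Now you can ask how high all this lies. For the energies, one convention: unless something else is named, an energy here is an electronic energy at ωB97M-V/def2-TZVP on geometries from B3LYP-D3(BJ)/def2-SVP in the gas phase, and a barrier is counted from the separated molecules. In the calculation, on the geometries optimised at B3LYP-D3(BJ)/def2-SVP, the saddle point's and those of the minima on both sides, the barrier in electronic energy above the separated molecules in the gas phase comes to 79.1 kcal/mol at B3LYP-D3(BJ)/def2-SVP, 87.8 kcal/mol at M06-2X/def2-TZVP and 89.4 kcal/mol at ωB97M-V/def2-TZVP. The blind forecast of 68.0 kcal/mol for the barrier in electronic energy above the separated molecules at ωB97M-V/def2-TZVP//B3LYP-D3(BJ)/def2-SVP in the gas phase was 21.4 kcal/mol too low. What does it cost to bend each partner into shape? The 87.4 kcal/mol of electronic energy to distort partner A, the 28.4 kcal/mol of electronic energy to distort partner B and the electronic interaction energy of -36.7 kcal/mol between them add up to the barrier of 79.1 kcal/mol in electronic energy above the separated molecules at B3LYP-D3(BJ)/def2-SVP in the gas phase. And where does the step end? It closes with a reaction energy of 21.0 kcal/mol in electronic energy between the separate, relaxed molecules of the two sides at ωB97M-V/def2-TZVP//B3LYP-D3(BJ)/def2-SVP in the gas phase.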